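`C[C:7]1(/[C:4](=[CH:3]/N)[NH2:8])CC1N`

The bond to be made and the bond to be broken, C7-C3 and C7-C4, can be read off the labelled reaction `C[C:7]1(/[C:4](=[CH:3]/N)[NH2:8])CC1N>>C[C:7]1([CH:3](N)[C-:4]=[NH2+:8])CC1N`. Steps of two public data sets, computed anew, with the same pattern of forming, breaking and order-changing bonds between the same elements make up its class. The reactant is a cyclopropane that carries an alkene side chain. Its three ring carbons are C7, a methylene carbon and a carbon bearing an amino group. C7 bears a methyl group and the alkene carbon C4, and it has no hydrogen. C4 bears the amino nitrogen N8 and is joined by a double bond to C3. C3 bears one hydrogen and an amino group of its own, so each alkene carbon carries one amino group, and the molecule holds three amino groups in all. The step involves four labelled atoms: C7, C3, C4 and N8. C7-C4 breaks and C7-C3 forms, so the ring carbon C7 exchanges one alkene carbon for the other. C4-C3 drops to a single bond, and C4-N8 rises to a double bond. The three bonds of the cyclopropane ring stay as drawn. No hydrogen changes its place: C3 keeps its one hydrogen and N8 keeps its two. In the product, C3 is a saturated carbon bonded to C7, C4, its amino nitrogen and its hydrogen. C4 now bears just C3 and N8 and has a formal negative charge, while N8 has a formal positive charge, and the molecule stays neutral overall. At the saddle point, three of the four labelled atoms form a ring, and a bond that changes lies outside it. On geometries from B3LYP-D3(BJ)/def2-SVP throughout: electronic energies in the gas phase, with barriers from the minimum at the reactant end of the path. The barrier of this step: 67.0 kcal/mol at M06-2X/def2-TZVP; 66.5 kcal/mol at ωB97M-V/def2-TZVP; the move, -0.5 kcal/mol. For that change the class's median is -0.3 kcal/mol over 116 steps computed alike; eight of ten lie between -1.1 kcal/mol and +0.6 kcal/mol; this step lies inside that span. A small median move, -0.3 kcal/mol: what counts on a next step of this class computed alike is the allowance, 0.9 kcal/mol around the barrier at M06-2X/def2-TZVP with the median added: it held in eight of ten or more of these steps. On this step itself 67.0 kcal/mol with the median added gives 66.7 kcal/mol, 0.2 kcal/mol from the 66.5 kcal/mol at ωB97M-V/def2-TZVP: within that allowance; taken as it is, the barrier at M06-2X/def2-TZVP misses that at ωB97M-V/def2-TZVP by 0.5 kcal/mol; this step is one of the 116 steps counted.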